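`C[S@:2](=[O:9])[S:6][CH2:5]c1ccccc1>>C[S:2][OH:9].c1ccc([CH:5]=[S:6])cc1`

`C[S@@:2](=[O:9])[S:6][CH2:5]c1ncco1>>C[S:2][OH:9].c1coc([CH:5]=[S:6])n1`

The pair shown is made of two reactions of a single class: from left to right as drawn, a syn elimination of a thiosulfinate over five centres, giving a thiocarbonyl compound and a sulfenic acid each time.

In both the phenyl member and the oxazol-2-yl member, the left-hand side is one molecule, a thiosulfinate: a methyl group on S2, S2 doubly bonded to O9 and singly bonded to S6, and S6 bonded to the methylene carbon C5, one of whose two hydrogens is named H5. The right-hand side of each is two separate molecules: the sulfenic acid, a chain of methyl group, S2, O9 and H5, and the thiocarbonyl compound built on C5 and S6. The H5-O9 bond forms and is new on the right-hand side. The H5-C5 bond breaks, and the S6-S2 bond breaks. C5-S6 rises to a double bond, and S2-O9 drops to a single bond. The one group that is changed stands on C5, an atom whose bonds change, on each side of both reactions. In the phenyl member, C5 carries a ring of six carbon atoms. In the oxazol-2-yl member, C5 carries a ring of five atoms, bonded to C5 through the ring carbon between the ring oxygen and the ring nitrogen.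

The reaction energies compared are electronic ones, for the gas phase; at neither level is a structure relaxed again: reactants and products stand as optimised at B3LYP-D3(BJ)/def2-SVP; right-hand side less left-hand side, taken between the separate, relaxed molecules of the two sides: that is either member's reaction energy; reaction energies are ranked with their signs, the more negative being the lower, and not ranked at 1.0 kcal/mol or less apart.

At B3LYP-D3(BJ)/def2-SVP, 12.6 kcal/mol is computed as the reaction energy of the phenyl member, 16.2 kcal/mol as that of the oxazol-2-yl member, so that the phenyl member lies 3.6 kcal/mol lower.

The reaction energies at B3LYP-D3(BJ)/def2-TZVP are 19.8 kcal/mol (the phenyl member) and 22.3 kcal/mol (the oxazol-2-yl member): a difference of 2.5 kcal/mol, and the phenyl member lies lower.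

The oxazol-2-yl member's reaction energy less the phenyl member's equals the energy of an exchange on paper, in which the oxazol-2-yl member's reaction runs forwards and the phenyl member's backwards.

From B3LYP-D3(BJ)/def2-SVP to B3LYP-D3(BJ)/def2-TZVP, +7.2 kcal/mol is the shift of the phenyl member's reaction energy and +6.1 kcal/mol that of the oxazol-2-yl member's; the difference reads +3.6 kcal/mol at B3LYP-D3(BJ)/def2-SVP and +2.5 kcal/mol at B3LYP-D3(BJ)/def2-TZVP and so changes by 1.1 kcal/mol.

For 64 pairs from 51 reactions of the class, signs aside, the median is 7.6 kcal/mol for a reaction energy's shift and 0.7 kcal/mol for a difference's change, and 1.4 kcal/mol bounds the change in eight pairs out of ten; ranking is possible at B3LYP-D3(BJ)/def2-SVP for 52 pairs: at B3LYP-D3(BJ)/def2-TZVP the ranking comes out the same in 45, opposite in none, too close to call in 7; this pair is part of that count.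

Given a further pair from this class, estimate the difference at B3LYP-D3(BJ)/def2-TZVP by the one at B3LYP-D3(BJ)/def2-SVP; eight times out of ten the two lie within 1.4 kcal/mol; in 45 of the 52 ranked pairs the lower member stays the same; the 0.7 kcal/mol of a difference compares with 7.6 kcal/mol for a reaction energy on its own: at least double; the 1.4 kcal/mol reflects how the differences scatter, not how accurate either level is.

Carried over unchanged, this pair's difference would be off by 1.1 kcal/mol, within the 1.4 kcal/mol allowed; and the phenyl member keeps the lower reaction energy from B3LYP-D3(BJ)/def2-SVP to B3LYP-D3(BJ)/def2-TZVP.

How often such an estimate holds was counted on some computed cases of the class; for further cases it may hold less often.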